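What could the forecaster see here, and what could it not? It could see the drawn structures and the bonds that change, and it could see no calculated number. The reaction as drawn is `Fc1ccc([N:5]=[N+:3]=[N-:8])cc1.COC(=O)C[C:1]#[C:9]C>>COC(=O)C[c:1]1[n:5](-c2ccc(F)cc2)[n:3][n:8][c:9]1C`. As drawn, from left to right, this step is a 1,3-dipolar cycloaddition of an azide to an alkyne. Partner A is `[N-:8]=[N+:3]=[N:5]c1ccc(F)cc1`, which bears N3, N5 and N8, and partner B is `C[C:9]#[C:1]CC(=O)OC`, which bears C1 and C9.

What can be read off these drawings? N5 bears the para-fluorophenyl group and stands at one end of the azide chain, N3 stands in the middle, and N8 stands at the other end. In partner B a triple bond joins C1 and C9. C1 carries a methylene group that leads on to the methyl ester, and C9 carries a methyl group. Two bonds form, N5-C1 and N8-C9. The product holds a five-membered ring.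

From this the forecaster had to reason its way to a barrier, two lengths and the look of the transition state. The forecaster reasoned that the ester group stood one carbon away from the triple bond and could exert only a weak pull. It reasoned that the fluorophenyl group left partner A an ordinary aryl azide. The forecaster concluded that nothing in either partner should ease the barrier. The forecaster expected the two forming bonds to be similar in length. It mistook N8 for the more nucleophilic end of the dipole, which in an azide is the substituted nitrogen, here N5. On that premise, N8-C9 should be the shorter bond, with N5-C1 a bit longer. Both bonds should still be stretched at the saddle point. The forecaster pictured the transition state as central between the complex and the product.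

What has to be established before anything else? A saddle point must connect the two ends of the step. The calculation finds a single imaginary frequency of 403i cm-1, and the path has a single stage.

How far apart do the reacting atoms stand at that point? The optimised structure has an N5-C1 distance of 2.26 Å at the transition state. The forecast of 2.30 Å for N5-C1 is 0.04 Å longer than the calculated value and counts as a hit. At the other new bond stands an N8-C9 distance of 2.11 Å. The forecast of 2.20 Å for N8-C9 is 0.09 Å longer than the calculated value and counts as a hit.

How much shortening still lies ahead of the saddle point? The path closes with an N5-C1 distance of 1.37 Å at the product end of the path and an N8-C9 distance of 1.37 Å. And what does the motion across the saddle point consist of? In that mode, N5-C1 makes up 34% of the stretching of the two forming bonds in the imaginary mode, and N8-C9 makes up 66% of the stretching of the two forming bonds in the imaginary mode.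

A distance says one thing and a bond order another. For the second, bond orders are Wiberg bond orders in the IAO basis and charges are IAO charges, at B3LYP-D3(BJ)/def2-SVP. The saddle point carries an N5-C1 bond order of 0.24 at the transition state and an N8-C9 bond order of 0.32. Within the partners themselves, the same structure holds an N3-N8 bond order of 2.11 and a C1-C9 bond order of 2.45. Progress on each new bond comes next: N5-C1 stands at 20% of its change in bond order, and N8-C9 stands at 25% of its change in bond order. The two forming bonds have made 22% of their change in bond order on average, with a synchronicity of 0.90 at the transition state. Where, then, does the saddle point stand on the path? The blind forecast that the transition state would be central does not hold: the saddle point is early.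

What passes between the two molecules on the way there? Orbital energies are one place to look: the gap from the HOMO of partner A to the LUMO of partner B at B3LYP-D3(BJ)/def2-SVP, 6.6 eV, is larger than the gap from the HOMO of partner B to the LUMO of partner A at B3LYP-D3(BJ)/def2-SVP, 5.7 eV. For the charge, partner A has taken up 0.06 e of charge at the transition state, and partner B has given up 0.06 e of charge at the transition state.

The remaining questions concern energy, and a convention is needed for them: the level is ωB97M-V/def2-TZVP//B3LYP-D3(BJ)/def2-SVP in the gas phase, the energies are given in electronic energy and a barrier is counted from the complex of the two partners, unless something else is named. What does each molecule pay to take up its shape at the saddle point? Here the electronic distortion energy of partner B at B3LYP-D3(BJ)/def2-SVP in the gas phase, 10.4 kcal/mol, is smaller than that of partner A, 20.7 kcal/mol. The method that supplied the structures gives a barrier of 22.0 kcal/mol at B3LYP-D3(BJ)/def2-SVP in the gas phase, in electronic energy, above the complex of the two partners. Counted from the separated molecules, the 20.7 kcal/mol of electronic energy to distort partner A, the 10.4 kcal/mol of electronic energy to distort partner B and the electronic interaction energy of -19.3 kcal/mol between them add up to the barrier of 11.8 kcal/mol in electronic energy above the separated molecules at B3LYP-D3(BJ)/def2-SVP in the gas phase. One caution: in a basis of this size each partner borrows the other's basis functions once the two are close, which lowers the complex and the transition state by a few kcal/mol against the separated molecules (basis-set superposition). Does a continuum medium matter for this climb? At B3LYP-D3(BJ)/def2-SVP, in electronic energy, the SMD (solvation model based on density) continuum model of acetonitrile in place of the gas phase raises the barrier, counted from the separated molecules, by 1.8 kcal/mol. For the second medium, at B3LYP-D3(BJ)/def2-SVP, in electronic energy, the SMD (solvation model based on density) continuum model of toluene in place of the gas phase raises the barrier, counted from the separated molecules, by 1.1 kcal/mol.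

What lies at the far end of the path? The whole step carries a -63.7 kcal/mol reaction energy at ωB97M-V/def2-TZVP//B3LYP-D3(BJ)/def2-SVP in the gas phase, in electronic energy, between the minima at the two ends of the path.

One number is left to ask for, the climb out of the complex with the method named in the convention. The calculation gives a barrier of 26.6 kcal/mol at ωB97M-V/def2-TZVP//B3LYP-D3(BJ)/def2-SVP in the gas phase, in electronic energy, above the complex of the two partners. The blind forecast of 29.0 kcal/mol for the barrier in electronic energy above the complex of the two partners at ωB97M-V/def2-TZVP//B3LYP-D3(BJ)/def2-SVP in the gas phase lies 2.4 kcal/mol over the calculated value.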